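Note to self: one saddle point, several levels.

In `C1CC1N1[CH2:7][CH:2]=[CH:6][CH2:1]1` the ring nitrogen carries a cyclopropyl group, and that group is drawn alike on both sides of the step. The ring has five atoms, one of them the nitrogen. C7 and C1 stand right next to the nitrogen, and each carries a hydrogen that leaves: H7 on C7, H1 on C1. C2 and C6 share the double bond, with C2 joined to C7 and C6 joined to C1. The step as drawn: `C1CC1N1[CH2:7][CH:2]=[CH:6][CH2:1]1>>C1CC1n1[cH:7][cH:2][cH:6][cH:1]1.[H][H]`. The step drawn here, read from left to right, is a loss of dihydrogen from a five-membered ring (a 1,4-elimination across the ring). Two bonds break, H7-C7 and C1-H1, and one new bond, H7-H1, forms. C7-C2 and C6-C1 gain double-bond character, and C2-C6 drops to a single bond.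

The saddle point and the minima on both sides were optimised at B3LYP-D3(BJ)/def2-SVP; every other level here is a single point on those geometries. Open questions for later me: how high does the saddle point stand above the reactant, how far does that number shift at each other level, and in which direction? And what energy separates the two sides of the step?

For what comes next, here the level is B3LYP-D3(BJ)/def2-SVP in the gas phase, energies are told in electronic energy and a barrier is measured from the reactant at its lowest located minimum, save where something else is named. Shifts come before barriers. One level shares its basis set with the geometry's own level, and for that one, going from B3LYP-D3(BJ)/def2-SVP to PBE0-D3(BJ)/def2-SVP//B3LYP-D3(BJ)/def2-SVP, in electronic energy in the gas phase, moves the barrier, counted from the reactant at its lowest located minimum, by 0.8 kcal/mol: the two values count as about the same. The next level differs in both functional and basis set, and here going from B3LYP-D3(BJ)/def2-SVP to M06-2X/6-31G(d)//B3LYP-D3(BJ)/def2-SVP, in electronic energy in the gas phase, raises the barrier, counted from the reactant at its lowest located minimum, by 4.4 kcal/mol. The remaining two levels share a functional and differ in basis set. In the first case, going from B3LYP-D3(BJ)/def2-SVP to ωB97X-D/6-311+G(d,p)//B3LYP-D3(BJ)/def2-SVP, in electronic energy in the gas phase, raises the barrier, counted from the reactant at its lowest located minimum, by 4.0 kcal/mol. In the second case, going from B3LYP-D3(BJ)/def2-SVP to ωB97X-D/def2-TZVP//B3LYP-D3(BJ)/def2-SVP, in electronic energy in the gas phase, raises the barrier, counted from the reactant at its lowest located minimum, by 3.7 kcal/mol.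

Now the barriers themselves, starting from the geometry's own level and then in the order used for the shifts. The step carries a barrier that comes to 46.5 kcal/mol in electronic energy above the reactant at its lowest located minimum at B3LYP-D3(BJ)/def2-SVP in the gas phase. Next in line stands a barrier that comes to 45.7 kcal/mol in electronic energy above the reactant at its lowest located minimum at PBE0-D3(BJ)/def2-SVP//B3LYP-D3(BJ)/def2-SVP in the gas phase. Then comes a barrier that comes to 50.9 kcal/mol in electronic energy above the reactant at its lowest located minimum at M06-2X/6-31G(d)//B3LYP-D3(BJ)/def2-SVP in the gas phase. The pair with the shared functional closes the list, with a barrier that comes to 50.5 kcal/mol in electronic energy above the reactant at its lowest located minimum at ωB97X-D/6-311+G(d,p)//B3LYP-D3(BJ)/def2-SVP in the gas phase and a barrier that comes to 50.2 kcal/mol in electronic energy above the reactant at its lowest located minimum at ωB97X-D/def2-TZVP//B3LYP-D3(BJ)/def2-SVP in the gas phase.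

That leaves the two ends of the step, `C1=CCN(C2CC2)C1` on one side and `c1ccn(C2CC2)c1` with dihydrogen on the other. The step has a reaction energy that comes to 4.9 kcal/mol in electronic energy between the separate, relaxed molecules of the two sides at B3LYP-D3(BJ)/def2-SVP in the gas phase. Next in line stands a reaction energy that comes to 8.0 kcal/mol in electronic energy between the separate, relaxed molecules of the two sides at PBE0-D3(BJ)/def2-SVP//B3LYP-D3(BJ)/def2-SVP in the gas phase. Then comes a reaction energy that comes to 7.7 kcal/mol in electronic energy between the separate, relaxed molecules of the two sides at M06-2X/6-31G(d)//B3LYP-D3(BJ)/def2-SVP in the gas phase. The list closes with a reaction energy that comes to 7.9 kcal/mol in electronic energy between the separate, relaxed molecules of the two sides at ωB97X-D/6-311+G(d,p)//B3LYP-D3(BJ)/def2-SVP in the gas phase and a reaction energy that comes to 6.8 kcal/mol in electronic energy between the separate, relaxed molecules of the two sides at ωB97X-D/def2-TZVP//B3LYP-D3(BJ)/def2-SVP in the gas phase.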